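Let us put the step on the board: `C[C:4]#[C:5]C.CCO[BH:7]OCC>>CCO[B:7](OCC)/[C:4](C)=[CH:5]/C`.

On seeing these structures the forecaster reasoned that the two alkoxy groups on boron would matter most. As drawn, from left to right, this step is a hydroboration of an alkyne by a free monomeric borane, boron and hydrogen adding to one side over four centres. Partner A is `C[C:4]#[C:5]C`, which bears C4 and C5, and partner B is `CCO[BH:7]OCC`, which bears H7 and B7. We can read the drawing together. C4 and C5 share the triple bond, and each of them carries a methyl group. B7 carries H7 and two ethoxy groups. Two bonds form and one breaks: C4-B7 forms, C5-H7 forms and B7-H7 breaks.

Now back to the forecaster's line of thought, which we should follow at its own pace. The oxygen lone pairs should donate into the empty orbital on boron. The forecaster reasoned that this very orbital would have to accept density from the alkyne pi bond. The forecaster concluded that boron would be a far weaker acceptor than in a bare borane, and that the barrier would climb. The methyl groups on the alkyne should lend the pi bond some electron richness and help boron attach. From these opposing influences the forecaster inferred one figure for the barrier.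

The geometry came next in that reasoning. Boron should engage the pi system, and the hydrogen should then migrate. The forecaster expected B7-H7 to be moderately stretched at the transition state, and C5-H7 to be still long. The forecaster judged that the forming and breaking bonds would each stand roughly midway, and that the transition state would be central.

With all that on the board, we turn to the calculation, and we begin with energies. What follows is electronic energy with zero-point energy at ωB97M-V/def2-TZVP on geometries from B3LYP-D3(BJ)/def2-SVP in the gas phase wherever nothing else is named, with each barrier counted from the separated molecules. Across the whole step we have a -36.5 kcal/mol reaction energy in electronic energy with zero-point energy between the separate, relaxed molecules of the two sides at ωB97M-V/def2-TZVP//B3LYP-D3(BJ)/def2-SVP in the gas phase. Next we ask how high the saddle point stands, and we look at what each partner pays to get there. Split between the two partners, the 11.2 kcal/mol of electronic energy to distort partner A, the 43.7 kcal/mol of electronic energy to distort partner B and the electronic interaction energy of -23.9 kcal/mol between them add up to the barrier of 31.0 kcal/mol in electronic energy above the separated molecules at B3LYP-D3(BJ)/def2-SVP in the gas phase. The climb we take as our reference comes out as a 33.8 kcal/mol barrier in electronic energy with zero-point energy above the separated molecules at ωB97M-V/def2-TZVP//B3LYP-D3(BJ)/def2-SVP in the gas phase. The blind forecast of 22.0 kcal/mol for the barrier in electronic energy with zero-point energy above the separated molecules at ωB97M-V/def2-TZVP//B3LYP-D3(BJ)/def2-SVP in the gas phase came out 11.8 kcal/mol too low.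

Let us walk around the saddle point now, bond by bond, beginning with the contact between boron and carbon. The optimised structure has a C4-B7 distance of 1.75 Å at the transition state, and we write a C4-B7 distance of 1.58 Å at the product end of the path beside it. We move across the alkyne to the other carbon and the hydrogen on its way there. Here the calculation places a C5-H7 distance of 1.72 Å at the transition state, and we set a C5-H7 distance of 1.10 Å at the product end of the path next to it. The blind forecast of 1.50 Å for C5-H7 at the transition state came out 0.22 Å too short. That leaves the bond which H7 is leaving. On the board we note a B7-H7 distance of 1.21 Å at the reactant end of the path and then a B7-H7 distance of 1.27 Å at the transition state. Turning to that bond on boron, the forecast of 1.32 Å for B7-H7 came out 0.05 Å too long, which counts as a hit.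

Lengths are one view of the saddle point, and the electrons give us another. Bond orders are Wiberg bond orders in the IAO basis and charges are IAO charges, at B3LYP-D3(BJ)/def2-SVP. Around the four centres we read a bond order of 0.57 for C4-B7 at the transition state, a bond order of 0.18 for C5-H7 and a bond order of 0.68 for B7-H7. The bond between the two alkyne carbons shows a bond order of 2.16 for C4-C5. For the charges, B7 goes from 0.36 e on B7 at the reactant end of the path to 0.30 e on B7 at the transition state. On the other alkyne carbon we write -0.05 e on C5 at the reactant end of the path and then 0.11 e on C5 at the transition state.

One question remains on the board: where on the path does the saddle point stand? C4-B7 stands at 59% of its change in bond order, C5-H7 stands at 19% of its change in bond order, and B7-H7 stands at 28% of its change in bond order. On average the three forming and breaking bonds stand at 35% of their change in bond order. The blind forecast that the transition state would be central does not hold: the saddle point is early.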